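Question: by which four ways can `[N-:7]=[N+:4]=[CH:1]c1ccccc1` add to `C[C:3]1=[CH:9]C1`, and how high is the barrier of each?

All four paths share the same two starting molecules and the same kind of change. The first molecule carries the chain C1, N4, N7, with a phenyl group on C1, a formal positive charge on N4 and a formal negative charge on N7. The second is a three-membered ring with a double bond between C3, which bears the methyl group, and C9, which bears a hydrogen. With labels the two read `c1ccc([CH:1]=[N+:4]=[N-:7])cc1` and `C[C:3]1=[CH:9]C1`. In each path the two ends of the chain, C1 and N7, bond to the two alkene carbons, two bonds form, and the reacting atoms make a ring of five atoms at the transition state. In each product a five-membered ring is joined to the three-membered ring along C3 and C9.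

The fork lies in which end meets which carbon. In path 1 and path 2 the bonds C1-C3 and N7-C9 form, so the phenyl-bearing carbon ends up next to the methyl-bearing carbon. In path 4 and path 3 the bonds C1-C9 and N7-C3 form, and nitrogen is joined to the methyl-bearing carbon. Within each pair the products differ only in the configuration at C1: path 1 leads to `C[C@]12C[C@H]1N=N[C@H]2c1ccccc1` and path 2 to `C[C@]12C[C@H]1N=N[C@@H]2c1ccccc1`, path 4 to `C[C@@]12C[C@@H]1[C@H](c1ccccc1)N=N2` and path 3 to `C[C@@]12C[C@@H]1[C@@H](c1ccccc1)N=N2`.

Three things are open. How far have the new bonds come at each transition state? Does one of them run ahead of the other? How high is each barrier?

A word on terms: by bond order is meant the Wiberg bond order in the IAO basis, by charge the IAO charge, at B3LYP-D3(BJ)/def2-SVP. On the place of the saddle points along the way, the transition state is early in all four paths. In path 1, the two forming bonds have made 26% of their change in bond order on average at the transition state of path 1, and at the transition state of path 1, C1-C3 and N7-C9 are about equally far along. The calculation assigns this saddle point a synchronicity of 0.97 at the transition state of path 1. In path 4, the two forming bonds have made 25% of their change in bond order on average at the transition state of path 4, and C1-C9 and N7-C3 are about equally far along at the transition state of path 4; here the structure has a synchronicity of 0.93 at the transition state of path 4. In path 2, the two forming bonds have made 26% of their change in bond order on average at the transition state of path 2, and at the transition state of path 2, C1-C3 and N7-C9 are about equally far along, with a synchronicity of 0.97 at the transition state of path 2. In path 3, the two forming bonds have made 25% of their change in bond order on average at the transition state of path 3, and the optimised structure shows a synchronicity of 0.91 at the transition state of path 3.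

How is the charge spread over the two alkene carbons? Path 1 shows C3 with a charge of 0.00 e at the transition state of path 1 and C9 with a charge of -0.19 e. Path 3 shows C3 with a charge of 0.00 e at the transition state of path 3 and C9 with a charge of -0.18 e.

Now the energies, with the convention stated once: barriers are counted from the separated molecules; unless something else is named they are given in electronic energy, in the gas phase, at ωB97M-V/def2-TZVP//B3LYP-D3(BJ)/def2-SVP. The four barriers come out, in rising order of the barrier in electronic energy above the separated molecules at ωB97M-V/def2-TZVP//B3LYP-D3(BJ)/def2-SVP in the gas phase: path 3, 11.1 kcal/mol, and path 2, 11.3 kcal/mol, and path 4, 11.3 kcal/mol, and path 1, 11.6 kcal/mol, about the same. Across the four paths the computed values span a range of 0.5 kcal/mol between the lowest and the highest value of the barrier in electronic energy above the separated molecules at ωB97M-V/def2-TZVP//B3LYP-D3(BJ)/def2-SVP in the gas phase in the series. For the pair at the start of that row, the barrier in electronic energy above the separated molecules at ωB97M-V/def2-TZVP//B3LYP-D3(BJ)/def2-SVP in the gas phase of path 2 and that of path 3 lie 0.2 kcal/mol apart, which counts as about the same. As to a verdict, path 3 and path 2 lie too close to name a winner.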